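We stand at the reactant end of the path, and every bond on the board is as drawn. The reaction we have written up is `COC(=O)[C@:4]12[C@@H](C)C[C@H:5]([CH:6]=[CH:9]1)[O:1][C:8]2=O>>COC(=O)[C:4]1=[CH:9][CH:6]=[CH:5]C[C@@H]1C.O=[C:8]=[O:1]`. As drawn, from left to right, this step is a retro-Diels-Alder loss of carbon dioxide from the bicyclic adduct of a 2-pyrone and an alkene.

Let us read the left side slowly. C4 carries the ester group and is bonded to C8, to C9 and to the ring carbon with the methyl group. C5 carries O1 and is bonded to C6 and to a ring methylene. C6 and C9 share the one carbon-carbon double bond of the bicycle. C8 is a carbonyl carbon, joined to O1 on one side and to C4 on the other. So C4 and C5 are the bridgeheads, and three bridges of two atoms run between them: C9 with C6, C8 with O1, and the methyl-bearing carbon with the methylene.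

Now the right side. Two bonds must break, C4-C8 and C5-O1. C8 leaves with O1 and its carbonyl oxygen as carbon dioxide, where O1-C8 rises to a double bond. In the ring that stays, C4-C9 rises to a double bond, C6-C5 rises to a double bond, and C9-C6 drops to a single bond. The ester group stays on C4.

Two things stand open on the board: where the transition state lies, and how the two breaking bonds share their change between them. We need two conventions to follow them. The bond orders are of Wiberg's kind, in the IAO basis. Barriers are counted from the minimum at the reactant end of the path; unless something else is named they are given in electronic energy, in the gas phase, at B3LYP-D3(BJ)/def2-SVP.

We put our fingers on C4-C8 and C5-O1. 1% into the stretch of the path in which the bonds change, the electronic energy at B3LYP-D3(BJ)/def2-SVP in the gas phase stands at 5.2 kcal/mol above the minimum at the reactant end of the path; C4-C8 is 1.55 Å long (bond order 0.89), C5-O1 is 1.60 Å long (0.82).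

Where does the transition state lie? The transition state comes at 51% of the stretch of the path in which the bonds change. How high does it stand? The calculation gives a barrier of 28.8 kcal/mol above the minimum at the reactant end of the path, in electronic energy at B3LYP-D3(BJ)/def2-SVP in the gas phase. Beside that value goes a barrier of 35.9 kcal/mol above the minimum at the reactant end of the path, in electronic energy at ωB97M-V/def2-TZVP//B3LYP-D3(BJ)/def2-SVP in the gas phase.

Do C4-C8 and C5-O1 change together, or one after the other? Along the path C5-O1 changes before C4-C8. C5-O1 has made half of its change by 38% of the stretch of the path in which the bonds change, and C4-C8 has made half of its change by 57% of that stretch. Along the path the bonds change in one stage.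

Which of C4-C8 and C5-O1 has come further at the transition state? At the transition state, C4-C8 is less advanced than C5-O1. And how far have the two breaking bonds come there on average? At the transition state the two breaking bonds stand, on average, at 54% of their change in bond order; under 40% counts as early and over 60% as late, so it is central; the per cent of the stretch measures something else, the place on the way.

Then we return to C4-C8 and C5-O1 on the descent. 76% into the stretch of the path in which the bonds change, the electronic energy at B3LYP-D3(BJ)/def2-SVP in the gas phase stands at 19.7 kcal/mol above the minimum at the reactant end of the path; C4-C8 is 2.13 Å long (bond order 0.22), C5-O1 is 2.32 Å long (0.07). From the point at 76% of that stretch the energy has 33.8 kcal/mol yet to fall to the minimum at the product end of the path. The step carries a reaction energy of -14.1 kcal/mol between the minima at the two ends of the path, in electronic energy at B3LYP-D3(BJ)/def2-SVP in the gas phase.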